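In the reactant `N#Cc1ccc([C@H:2]2[CH:1]=[CH:4][CH2:8][S@:5](=O)[O:3]2)cc1`, C2 bears a para-cyanophenyl group and one hydrogen, and it is bonded to the ring oxygen O3 and to the alkene carbon C1. At the far side of the ring, C8 is a methylene group bonded to C4 and to S5, and S5 carries, besides C8 and O3, an unlabelled oxygen by a double bond outside the ring. The ring has six atoms, C2, C1, C4, C8, S5 and O3, with a double bond between C1 and C4. The reaction as drawn is `N#Cc1ccc([C@H:2]2[CH:1]=[CH:4][CH2:8][S@:5](=O)[O:3]2)cc1>>N#Cc1ccc(/[CH:2]=[CH:1]/[CH:4]=[CH2:8])cc1.O=[S:5]=[O:3]`. The step drawn here, read from left to right, is a retro-hetero-Diels-Alder loss of sulfur dioxide from a sultine to a diene.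

The right-hand side holds two molecules. One is the open-chain diene `N#Cc1ccc(/[CH:2]=[CH:1]/[CH:4]=[CH2:8])cc1`, its carbon chain running C2, C1, C4, C8, with C8 as the terminal methylene carbon. The other is sulfur dioxide `O=[S:5]=[O:3]`, made up of S5, O3 and the unlabelled oxygen. Two bonds break, C8-S5 and C2-O3, and no pair of atoms that stands apart in the reactant is bonded on the product side. C1-C2 and C8-C4 each rise to a double bond, C4-C1 drops to a single bond, and O3-S5 rises to a double bond. The double bond between C1 and C2 is drawn trans. C2 and S5 are both drawn as stereocentres in the reactant, and neither is a stereocentre in the products.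

The energies are electronic, in the gas phase; one set of geometries, optimised at B3LYP-D3(BJ)/def2-SVP, serves both levels; reaction energies are differences between the separate, relaxed molecules of the two sides. At B3LYP/def2-SVP this step's reaction energy is 1.3 kcal/mol; at B3LYP-D3(BJ)/def2-SVP it is 8.9 kcal/mol; that is a shift of +7.6 kcal/mol. For this class (326 counted steps), the shift has a median of +7.7 kcal/mol, eight of ten from +6.0 kcal/mol to +8.9 kcal/mol; among those counted, this step lies inside that span. For a further step of this class, its reaction energy at B3LYP/def2-SVP plus 7.7 kcal/mol stands for the one at B3LYP-D3(BJ)/def2-SVP, give or take 1.7 kcal/mol (how far the span above reaches from its median); the margin tells how well the one level can stand in for the other in this class, not how accurate either is. Worked on this step, 1.3 kcal/mol plus 7.7 kcal/mol makes 9.0 kcal/mol; at B3LYP-D3(BJ)/def2-SVP the calculation gives 8.9 kcal/mol, 0.1 kcal/mol away, inside the margin.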